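`C[c:2]1[n:9][n:10][cH:7][n:3][n:8]1.[CH2:11]=[CH2:5]>>C[C@@:2]12[N:9]=[N:10][C@@H:7]([N:3]=[N:8]1)[CH2:5][CH2:11]2`

`C[c:2]1[n:9][n:10][cH:7][n:3][n:8]1.CC(C)(C)[CH:11]=[CH2:5]>>CC(C)(C)[C@H:11]1[C@:2]2(C)[N:9]=[N:10][C@@H:7]([N:3]=[N:8]2)[CH2:5]1`

The two reactions shown share their class: either one, taken from left to right as drawn, is a Diels-Alder reaction of an azine with an alkene or allene.

The single change between the two structures is the group on C11: a hydrogen atom in the hydrogen member, a tert-butyl group in the tert-butyl member. Each left-hand side holds two separate molecules, and the first of them, common to both members, is a six-membered ring of four nitrogen atoms and two carbon atoms. In that ring, C2 bears a methyl group and C7 a hydrogen atom. The second molecule is an alkene with a double bond between C11 and C5: ethene in the hydrogen member, and an alkene bearing the tert-butyl group in the tert-butyl member. Each right-hand side is one bicyclic molecule, in which the bridges N9-N10, N3-N8 and C11-C5 join the bridgeheads C2 and C7. Two bonds form, C2-C11 and C7-C5, and no bond between two atoms is gone. C11-C5 drops to a single bond, as do C2-N8, C2-N9, N3-C7 and N10-C7, while N8-N3 and N9-N10 rise to double bonds. The tert-butyl group stands directly on C11, an atom whose bonds change: an alkene carbon on the left-hand side, and a ring carbon bonded to C2 and C5 on the right-hand side.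

Reaction energies are ranked with their signs, the more negative being the lower, and not ranked at 1.0 kcal/mol or less apart; the reaction energies compared are electronic ones, from the single level B3LYP-D3(BJ)/def2-SVP; for both members the reaction energy is taken between the separate, relaxed molecules of the two sides, right-hand side less left-hand side; the same structures, those optimised in the gas phase, are used in both media.

The hydrogen member's reaction energy in the gas phase amounts to -24.9 kcal/mol, the tert-butyl member's to -19.2 kcal/mol; the two differ by 5.7 kcal/mol, with the hydrogen member the lower.

In a conductor-like polarizable continuum model of toluene the reaction energy of the hydrogen member is -24.8 kcal/mol and that of the tert-butyl member -18.9 kcal/mol: a difference of 5.9 kcal/mol, and the hydrogen member lies lower.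

The tert-butyl member's reaction energy less the hydrogen member's equals the energy of an exchange on paper, in which the tert-butyl member's reaction runs forwards and the hydrogen member's backwards.

Putting the conductor-like model of toluene in place of the gas phase shifts the hydrogen member's reaction energy by +0.1 kcal/mol and the tert-butyl member's by +0.3 kcal/mol: the difference goes from +5.7 kcal/mol to +5.9 kcal/mol, a change of 0.2 kcal/mol.

Within the class (319 counted pairs from 277 reactions), the median shift of a reaction energy is 0.9 kcal/mol in size, the median change of a difference 0.4 kcal/mol; eight in ten differences change by 0.7 kcal/mol or less; for the 233 pairs that can be ranked in the gas phase, the ranking in the conductor-like model of toluene is the same in 217, reversed in none and too close to call in 16; the pairs counted for the class include this pair.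

If a further pair from the class is to be judged, carry the difference in the gas phase over unchanged; eight times out of ten the difference in the conductor-like model of toluene lies within 0.7 kcal/mol of that; of the 233 ranked pairs the ranking survives in 217; a difference changes by 0.4 kcal/mol in the median, a reaction energy on its own shifts by 0.9 kcal/mol: at least twice as much; the 0.7 kcal/mol reflects how the differences scatter, not how accurate the continuum model is.

In this pair the difference changes by 0.2 kcal/mol, within the rule's 0.7 kcal/mol; the hydrogen member stays the lower member, in the gas phase and in the conductor-like model of toluene.

How often such an estimate holds was counted on some computed cases of the class; for further cases it may hold less often.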